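`COC(=O)CC(C)(C)[c:2]1[n:3][s:8][c:4](=O)[o:5]1>>COC(=O)CC(C)(C)[C:2]#[N+:3][S-:8].O=[C:4]=[O:5]`

`CC(=O)C(C)(C)[c:2]1[n:3][s:8][c:4](=O)[o:5]1>>CC(=O)C(C)(C)[C:2]#[N+:3][S-:8].O=[C:4]=[O:5]`

One class holds both reactions shown: taken from left to right as drawn, either one is a loss of carbon dioxide from a 1,3,4-oxathiazol-2-one to a nitrile sulfide.

Same in both reactions: the left-hand side is one molecule, a five-membered ring running C2, N3, S8, C4, O5 and back to C2, with a carbonyl oxygen outside the ring on C4 and, on C2, a carbon bearing two methyl groups. The right-hand side is two molecules: carbon dioxide, built from C4, O5 and that carbonyl oxygen, and the nitrile sulfide, where C2 is joined to N3 and N3 to S8, with a formal plus charge on N3 and a formal minus charge on S8.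

What changes, for both at once: C2-O5 breaks and S8-C4 breaks, which opens the ring and splits the molecule in two. On the right-hand side C2-N3 is a triple bond, and C4-O5 rises to a double bond.

The one changed group is the third substituent on the carbon next to C2. The (methoxycarbonyl)methyl member has a methylene carrying the ester group there; the acetyl member has its acetyl group there. On both sides of the arrow, that group stands on no atom whose bonds change, but on a neighbour of one. It ends up on the nitrile sulfide; carbon dioxide carries none of it.

The four reaction energies are electronic energies, computed at B3LYP-D3(BJ)/def2-SVP; reaction energies are ranked with their signs, the more negative being the lower, and not ranked at 1.0 kcal/mol or less apart; in the solvent model no structure is relaxed again: reactants and products stand as optimised in the gas phase; right-hand side less left-hand side, taken between the separate, relaxed molecules of the two sides: that is either member's reaction energy.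

For the reaction energy in the gas phase the calculation returns 17.2 kcal/mol for the (methoxycarbonyl)methyl member and 16.4 kcal/mol for the acetyl member: too close to call, the difference being 0.8 kcal/mol.

The (methoxycarbonyl)methyl member's reaction energy in a conductor-like polarizable continuum model of acetonitrile amounts to 14.8 kcal/mol, the acetyl member's to 13.7 kcal/mol; the acetyl member's reaction energy is the lower of the two, by 1.1 kcal/mol.

The difference, the acetyl member's reaction energy less the (methoxycarbonyl)methyl member's, is what a formal exchange would cost or give: the acetyl member's reaction forwards together with the (methoxycarbonyl)methyl member's backwards.

The step from the gas phase to the conductor-like model of acetonitrile changes the reaction energy of the (methoxycarbonyl)methyl member by -2.4 kcal/mol and that of the acetyl member by -2.7 kcal/mol; that takes the difference from -0.8 kcal/mol to -1.1 kcal/mol: a change of 0.3 kcal/mol.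

The count for this class covers 189 pairs built from 157 reactions: signs aside, the median is 2.4 kcal/mol for a reaction energy's shift and 0.3 kcal/mol for a difference's change, and 0.8 kcal/mol bounds the change in eight pairs out of ten; 50 pairs can be ranked in the gas phase, and in the conductor-like model of acetonitrile the ranking is unchanged in 33, reversed in none and lost, as too close, in 17; the pairs counted for the class include this pair.

For one more pair from the class, take the difference as it stands in the gas phase and use that value in the conductor-like model of acetonitrile: eight pairs out of ten stay within 0.8 kcal/mol; the ranking is kept in 33 of 50 ranked pairs; for a single reaction energy the median shift is 2.4 kcal/mol: at least twice a difference's 0.3 kcal/mol; the accuracy of the continuum model is not what these counts test.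

Carried over unchanged, this pair's difference would be off by 0.3 kcal/mol, within the 0.8 kcal/mol allowed; the call is too close in the gas phase; in the conductor-like model of acetonitrile the lower reaction energy belongs to the acetyl member.

How often such an estimate holds was counted on some computed cases of the class; for further cases it may hold less often.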